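How does a formamide give up its formyl carbon as formaldehyde when the hydrogen it needs sits on the carbon at the other side of the nitrogen?

The reactant is `C#CCCNC=O`, with labels `C#CC[CH2:6][NH:3][CH:1]=O`. N3 carries the formyl carbon C1 on one side and the methylene carbon C6 on the other; C6 bears H6 and is joined to a propargyl group. The products are the imine `[H]/N=C\CC#C` and formaldehyde, `C=O`.

Which bonds have to change? C1-H6 forms. C6-H6 breaks, and C1-N3 breaks. N3-C6, drawn single in the reactant, rises to a double bond in the imine. The reacting atoms C1, H6, C6 and N3 close a ring of four atoms at the saddle point.

How long are the three forming and breaking bonds in that ring? The calculation gives lengths of 1.32 Å for C1-H6 and 1.62 Å for C6-H6 and 1.70 Å for C1-N3 at the transition state. For scale, it gives C6-H6 at 1.10 Å in the reactant as the data set optimised it and C1-N3 at 1.37 Å.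

Where does H6 sit between its two carbons? By distance, C6-H6 at the transition state, 1.62 Å, is longer than C1-H6, 1.32 Å.

How far has each bond come? Here by bond order is meant the Wiberg bond order in the IAO basis, by charge the IAO charge, at B3LYP-D3(BJ)/def2-SVP on the data set's geometries. On the two bonds that break: C6-H6 has made 70% of its change in bond order at the transition state, and C1-N3 has made 50% of its change in bond order. Set side by side, at the transition state, C1-N3 is less advanced than C6-H6. For the new bond, C1-H6 has made 59% of its change in bond order at the transition state.

What of the bond that stays in the imine? The calculation finds N3-C6 with a bond order of 1.31.

Does the saddle point look like one side or the other? As the calculation has it, on average the three forming and breaking bonds stand at 60% of their change in bond order, and this is a central transition state.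

What kind of hydrogen is handed over? The calculation puts 0.14 e on H6 in the reactant as the data set optimised it and 0.02 e on H6 at the transition state. On the carbon that gives it up, it puts -0.13 e on C6 in the reactant as the data set optimised it and 0.07 e on C6 at the transition state.

Now the energies, and a word on how they are counted: barriers are counted from the reactant as the data set optimised it; unless something else is named they are given in electronic energy, in the gas phase, at B97-D3/def2-mSVP. The energies at B97-D3/def2-mSVP are those of the data set of Grambow, Pattanaik and Green; the set checked that the motion of the imaginary mode fits the bonds that change and reports no path followed down from the saddle point; bond orders, charges and any energy named at B3LYP-D3(BJ)/def2-SVP are ours, on the data set's geometries.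

How high is the climb to this four-membered ring? The calculation gives a barrier of 81.2 kcal/mol in electronic energy at B97-D3/def2-mSVP in the gas phase (above the reactant as the data set optimised it).

How do the two sides compare? The calculation gives a reaction energy of 36.2 kcal/mol in electronic energy at B97-D3/def2-mSVP in the gas phase (between the two sides as the data set optimised them).

And the way back, from imine and formaldehyde to the formamide? For that the calculation gives a reverse barrier of 45.0 kcal/mol in electronic energy at B97-D3/def2-mSVP in the gas phase (above the products as the data set optimised them together, as one complex).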